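The bonds to find in `O=[C:3]1[CH2:7][CH2:6][O:5]1>>O=[C:3]=[O:5].[CH2:7]=[CH2:6]` are C7-C3 and C6-O5: you have to break these two. As drawn, from left to right, this step is a loss of carbon dioxide from a beta-lactone ([2+2] cycloreversion to an alkene).

What do you have on the left? The molecule `O=C1CCO1` is a ring of four atoms, three carbons and one oxygen. In `O=[C:3]1[CH2:7][CH2:6][O:5]1`, C3 is bonded to C7 and O5, and C6 is bonded to C7 and O5. C3 also carries a doubly bonded oxygen outside the ring. What sits at C7 and C6? Two hydrogens on each, and nothing further.

And on the right? You get two separate molecules: `O=[C:3]=[O:5]`, carbon dioxide, made of C3, O5 and the unlabelled oxygen, and `[CH2:7]=[CH2:6]`, ethylene, made of C7 and C6. Which bonds are new? C7-C6 rises to a double bond, and O5-C3 rises to a double bond.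

Both levels are run on one set of geometries, from B3LYP-D3(BJ)/def2-SVP; electronic energies in the gas phase are used throughout; reaction energies are differences between the separate, relaxed molecules of the two sides. This step's reaction energy reads -9.4 kcal/mol at B3LYP-D3(BJ)/def2-SVP and -14.3 kcal/mol at B3LYP-D3(BJ)/def2-TZVP; that is a shift of -4.9 kcal/mol. Within the class, over 172 counted steps, the shift has a median of -6.0 kcal/mol, eight of ten from -6.7 kcal/mol to -5.1 kcal/mol; this step, one of those counted, lies over that span. As to a further step of the class, take 6.0 kcal/mol off its reaction energy at B3LYP-D3(BJ)/def2-SVP to estimate the one at B3LYP-D3(BJ)/def2-TZVP, usually to within 0.9 kcal/mol (how far that span reaches from its median); it is the shift's spread that the margin measures: how near either level comes to the true value is another matter. On this step: -9.4 kcal/mol less 6.0 kcal/mol gives -15.4 kcal/mol; at B3LYP-D3(BJ)/def2-TZVP the calculation gives -14.3 kcal/mol, a gap of 1.1 kcal/mol, outside the margin.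

How often such an estimate holds was counted on some computed cases of the class; for further cases it may hold less often.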